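`CC[CH2:2][NH:4][CH2:8][CH2:3]O`

Start from the ring: at the saddle point of this step the five reacting atoms C2, H2, C3, C8 and N4 form a ring, in the reaction `CC[CH2:2][NH:4][CH2:8][CH2:3]O>>CC/[CH:2]=[NH+:4]\[CH2-:8].O[CH3:3]`. The steps of one class all share one pattern of changing bonds between the same elements; in this step a carbon-hydrogen bond forms, a carbon-carbon bond breaks, a carbon-hydrogen bond breaks and a carbon-nitrogen single bond becomes a double bond; the members are steps that start from one molecule, taken from two public data sets and computed anew. The class takes in which changing bonds share an atom and leaves out all else in a structure; in size the members go up to 10 non-hydrogen atoms. Notes on the reactant: it is one open-chain molecule, a secondary amine with an alcohol at the end of one arm. N4 carries one hydrogen and two carbon arms. One arm is a propyl chain joined through C2, and C2 is a methylene carbon holding H2, a second hydrogen and an ethyl group. The other arm is a hydroxyethyl chain joined through C8, a methylene carbon bonded to C3. C3 is also a methylene carbon, and it bears the hydroxyl group. Now the changes, all in the same step. C2-H2 breaks and C3-H2 forms. C3-C8 breaks, and the one molecule becomes two. C2-N4 rises to a double bond. New in the products: C3 now bears three hydrogens and the hydroxyl group, as methanol. In the other fragment N4 has a formal positive charge and bears one hydrogen, C2 bears one hydrogen and the ethyl group, and C8 is a methylene end with a formal negative charge. In this class one molecule passes through the saddle point; level, geometries and harmonic frequencies: B3LYP-D3(BJ)/def2-SVP; an ideal gas, 298.15 K, 1 atm; barriers count from the minimum at the reactant end of the path. To reach a free energy of activation the electronic barrier is corrected for zero-point energy, for thermal enthalpy and, through minus the temperature times its change, for entropy. For this step the calculation gives 80.1 kcal/mol in electronic energy and 75.2 kcal/mol in free energy: its correction is -4.9 kcal/mol. The class is counted over 69 steps: their median correction is -6.3 kcal/mol, and four in five of them fall between -7.3 kcal/mol and -4.1 kcal/mol; the step told here lies inside that range. The rule to carry over: electronic barrier less 6.3 kcal/mol gives the barrier in free energy, within 2.2 kcal/mol for at least four in five counted steps. For this step the median correction gives 73.8 kcal/mol, the computed barrier 75.2 kcal/mol: a gap of 1.4 kcal/mol, inside the margin. On the same geometries the more reliable ωB97M-V/def2-TZVP gives this step an electronic barrier of 87.4 kcal/mol.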